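Bonds to keep track of in `Clc1cc[nH:6]c(=[S:9])c1.[OH2:4]>>Clc1cc[n:6]c([SH:9])c1.[OH2:4]`: H6-O4 and S9-H4 form, H6-N6 and O4-H4 break. So N6 ends with no hydrogen, S9 ends carrying the former H4, and O4 has swapped H4 for H6. The chlorine on the six-membered ring stays put on both sides of the arrow, and the one water molecule goes in and comes out as water, only with a different hydrogen. The step drawn here, read from left to right, is a tautomerisation by a 1,3-proton shift over one relay molecule.

How high is the saddle point of this step? Which number do I write down as the barrier once I leave bare electronic energy? Which way does each correction push it, and by how much? And where does the step end up relative to where it began?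

Convention for these notes: the level is ωB97M-V/def2-TZVP//B3LYP-D3(BJ)/ma-def2-SVP (with p functions on hydrogen) in a conductor-like polarizable continuum model of water, the energies are given in electronic energy and a barrier is counted from the separated molecules, unless something else is named; the geometries were optimised in that medium too. Base line for everything below: the saddle point sits at a barrier of 12.7 kcal/mol at ωB97M-V/def2-TZVP//B3LYP-D3(BJ)/ma-def2-SVP (with p functions on hydrogen) in a conductor-like polarizable continuum model of water, in electronic energy, above the separated molecules.

Now the corrections, one at a time. Going from electronic energy to electronic energy with zero-point energy at B3LYP-D3(BJ)/ma-def2-SVP (with p functions on hydrogen) in a conductor-like polarizable continuum model of water lowers the barrier, counted from the separated molecules, by 2.3 kcal/mol. That puts the step at a barrier of 10.4 kcal/mol at ωB97M-V/def2-TZVP//B3LYP-D3(BJ)/ma-def2-SVP (with p functions on hydrogen) in a conductor-like polarizable continuum model of water, in electronic energy with zero-point energy, above the separated molecules. On to the next correction. Going from electronic energy to enthalpy at B3LYP-D3(BJ)/ma-def2-SVP (with p functions on hydrogen) in a conductor-like polarizable continuum model of water lowers the barrier, counted from the separated molecules, by 3.6 kcal/mol. Counted as a barrier, that is a barrier of 9.1 kcal/mol at ωB97M-V/def2-TZVP//B3LYP-D3(BJ)/ma-def2-SVP (with p functions on hydrogen) in a conductor-like polarizable continuum model of water, in enthalpy, above the separated molecules.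

One more rung on the ladder. Going from electronic energy to free energy (harmonic, 1 atm) at B3LYP-D3(BJ)/ma-def2-SVP (with p functions on hydrogen) in a conductor-like polarizable continuum model of water raises the barrier, counted from the separated molecules, by 7.4 kcal/mol. As an absolute barrier, this comes to a barrier of 20.1 kcal/mol at ωB97M-V/def2-TZVP//B3LYP-D3(BJ)/ma-def2-SVP (with p functions on hydrogen) in a conductor-like polarizable continuum model of water, in free energy (harmonic, 1 atm), above the separated molecules. The low modes get their own treatment after that. Going from electronic energy to free energy (low modes after Grimme, 1 atm) at B3LYP-D3(BJ)/ma-def2-SVP (with p functions on hydrogen) in a conductor-like polarizable continuum model of water raises the barrier, counted from the separated molecules, by 7.6 kcal/mol. The barrier on that footing is a barrier of 20.3 kcal/mol at ωB97M-V/def2-TZVP//B3LYP-D3(BJ)/ma-def2-SVP (with p functions on hydrogen) in a conductor-like polarizable continuum model of water, in free energy (low modes after Grimme, 1 atm), above the separated molecules.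

The standard state is the reference concentration or pressure assigned to each dissolved species when its free energy is counted. On the harmonic side, going from electronic energy to free energy (harmonic, 1 M) at B3LYP-D3(BJ)/ma-def2-SVP (with p functions on hydrogen) in a conductor-like polarizable continuum model of water raises the barrier, counted from the separated molecules, by 5.5 kcal/mol. That makes a barrier of 18.2 kcal/mol at ωB97M-V/def2-TZVP//B3LYP-D3(BJ)/ma-def2-SVP (with p functions on hydrogen) in a conductor-like polarizable continuum model of water, in free energy (harmonic, 1 M), above the separated molecules. With the low-mode treatment kept, going from electronic energy to free energy (low modes after Grimme, 1 M) at B3LYP-D3(BJ)/ma-def2-SVP (with p functions on hydrogen) in a conductor-like polarizable continuum model of water raises the barrier, counted from the separated molecules, by 5.7 kcal/mol. My note for that one: a barrier of 18.4 kcal/mol at ωB97M-V/def2-TZVP//B3LYP-D3(BJ)/ma-def2-SVP (with p functions on hydrogen) in a conductor-like polarizable continuum model of water, in free energy (low modes after Grimme, 1 M), above the separated molecules.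

Last question: where the step leads. The step shows a 7.7 kcal/mol reaction energy at ωB97M-V/def2-TZVP//B3LYP-D3(BJ)/ma-def2-SVP (with p functions on hydrogen) in a conductor-like polarizable continuum model of water, in electronic energy, between the minima at the two ends of the path. It also has a 9.8 kcal/mol reaction energy at B3LYP-D3(BJ)/ma-def2-SVP (with p functions on hydrogen) in a conductor-like polarizable continuum model of water, in electronic energy, between the minima at the two ends of the path.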